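For `C[CH:1](C)[C:9](=O)CN.[CH2:8]=[CH2:2]>>C[CH:1](C)[CH2:8][CH2:2][C:9](=O)CN`, the bonds to make are C1-C8 and C2-C9, and the bond to break is C1-C9. What is called its class here: steps of two public data sets, computed anew, whose bonds form, break and change in order between the same elements and in the same pattern as this one's.

Two molecules react, both neutral as drawn. The larger one, `C[CH:1](C)[C:9](=O)CN`, is a ketone. Its carbonyl carbon is C9, which carries the doubly bonded oxygen, a methylene bearing a primary amino group, and C1. C1 is the central carbon of an isopropyl group: it carries two methyl groups and one hydrogen, and its remaining bond is C1-C9. So the isopropyl group hangs on the carbonyl carbon by the very bond that breaks. The other molecule, `[CH2:8]=[CH2:2]`, is ethene. C8 and C2 are its two carbons, each a methylene end, and they share the double bond.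

C1-C9 is a single carbon-carbon bond as drawn, and it breaks. C1-C8 is the new bond at the isopropyl end, and C2-C9 is the new bond at the carbonyl carbon. C2-C8 drops to a single bond. No bond to hydrogen changes, and the amino group, its methylene, the carbonyl oxygen and the two methyl groups take no part in the changes as drawn. All the bond changes lie on C1, C8, C2 and C9. At the saddle point these reacting atoms form a ring of four atoms, and the order round it is C1, C8, C2, C9.

The product, `C[CH:1](C)[CH2:8][CH2:2][C:9](=O)CN`, is an open-chain ketone with a new two-carbon link of methylenes in the place of C1-C9: C1 now bears C8, and C9 now bears C2.

Both barriers are electronic energies in the gas phase, counted from the separated molecules, on geometries from B3LYP-D3(BJ)/def2-SVP. The barrier of this step: 79.4 kcal/mol at B3LYP/def2-SVP; 71.8 kcal/mol at B3LYP-D3(BJ)/def2-SVP; the move, -7.6 kcal/mol. The class's own record, 189 steps computed alike: a median move of -7.1 kcal/mol, eight of ten from -8.6 kcal/mol to -5.6 kcal/mol: this step lies inside that span. A next step of this class computed alike: its barrier at B3LYP/def2-SVP plus the class's median, give or take 1.5 kcal/mol, is what to expect at B3LYP-D3(BJ)/def2-SVP: it held in eight of ten or more of these steps. For this step too the sum came within the allowance: 72.3 kcal/mol, 0.5 kcal/mol from its barrier at B3LYP-D3(BJ)/def2-SVP; without the median added the miss is 7.6 kcal/mol; this step is itself among the 189 steps counted.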